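`C[C:5]1(C)[CH:2]=[CH:1][CH:3]=[CH:7][S:4]1>>C[C:5](C)=[CH:2]/[CH:1]=[CH:3]\[CH:7]=[S:4]`

`CO[C:2]1=[CH:1][CH:3]=[CH:7][S:4][C:5]1(C)C>>CO[C:2](/[CH:1]=[CH:3]\[CH:7]=[S:4])=[C:5](C)C`

Read from left to right, both reactions drawn here are of one class: each is a six-electron ring opening of a 2H-thiopyran, in which the bond from sulfur to the saturated ring carbon breaks, to an open-chain thiocarbonyl compound with a cis middle double bond.

Same in both: the ring and everything that happens to it. Each reactant is a ring of six atoms, one sulfur and five carbons. Going round from sulfur, S4 is bonded to C5, the saturated carbon, which carries two methyl groups; then come C2, C1, C3 and C7, and C7 is bonded back to S4. The ring's two double bonds are C2-C1 and C3-C7. S4-C5 is the one bond that breaks, and no bond forms. As drawn, C5-C2 rises to a double bond, C1-C3 rises to a double bond and S4-C7 rises to a double bond; C2-C1 drops to a single bond and C3-C7 drops to a single bond.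

The one group that differs sits on C2: the hydrogen member has a hydrogen there, the methoxy member a methoxy group bonded through its oxygen. C2 stands directly next to C5, the carbon that parts from sulfur. No bond to C2 forms or breaks; it is the shared atom of C5-C2 and C2-C1.

Each product is an open chain running C5, C2, C1, C3, C7, S4, with the two methyl groups at one end, the thiocarbonyl at the other, and the group on C2 still in place.

No lower barrier is named where the two lie within 1.0 kcal/mol; all barriers here come from one level, B3LYP-D3(BJ)/def2-SVP, in the gas phase; either member's barrier starts from the reactant at its lowest located minimum; no structure is optimised anew for the other kind of energy: geometries and harmonic frequencies are those of B3LYP-D3(BJ)/def2-SVP; the free energies are for 298.15 K, each molecule taken as an ideal gas at 1 atm.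

The hydrogen member's barrier stands at 22.6 kcal/mol and the methoxy member's at 28.2 kcal/mol in electronic energy; between the two lies a gap of 5.6 kcal/mol, the hydrogen member being the lower.

In free energy one finds a barrier of 21.0 kcal/mol for the hydrogen member and of 25.7 kcal/mol for the methoxy member; the hydrogen member's is the lower by 4.7 kcal/mol.

From electronic energy to free energy the hydrogen member's barrier moves by -1.6 kcal/mol and the methoxy member's by -2.5 kcal/mol; taken as the methoxy member's barrier less the hydrogen member's, the gap is +5.6 kcal/mol in electronic energy and +4.7 kcal/mol in free energy, a move of 0.9 kcal/mol.

Across 263 counted pairs of 242 reactions in this class, a barrier's move has a median size of 1.6 kcal/mol, a gap's move one of 0.2 kcal/mol, and eight of ten gaps move by no more than 0.7 kcal/mol; counted over the 160 pairs whose gap is called in electronic energy: the same order in free energy in 150, the other order in none, too close to call in 10; this pair is among those counted.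

Turning to a further pair of the class, the gap in free energy is estimated as the gap in electronic energy, plus or minus 0.7 kcal/mol in eight cases of ten; a single barrier is another matter: its median move, 1.6 kcal/mol, is at least twice the gap's, 0.2 kcal/mol; what is counted is how the change of the kind of energy carries through a pair, not the error of the harmonic treatment.

This pair's own move of the gap, 0.9 kcal/mol, lies beyond the 0.7 kcal/mol of eight in ten; the pair's order holds: the hydrogen member has the lower barrier in electronic energy and in free energy.

How often such an estimate holds was counted on some computed cases of the class; for further cases it may hold less often.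

Outside that comparison, on the same geometries, the more reliable ωB97M-V/def2-TZVP gives electronic barriers of 30.9 kcal/mol for the hydrogen member and 37.4 kcal/mol for the methoxy member.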